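The reactant `CS[C:7](=[S:2])[O:6][c:9]1ccc(-c2cccc(F)c2)cc1` has two reacting centres joined through O6: C7, which carries a methylthio group and a double bond to S2, and C9, a carbon of a benzene ring. The product is `CS[C:7]([S:2][c:9]1ccc(-c2cccc(F)c2)cc1)=[O:6]`. The step drawn here, read from left to right, is a 1,3 shift of an aryl group from oxygen to sulfur in O-aryl thiono compounds. On the reactant side, O6 is the bridge between C7 and C9, with two single bonds, and S2 is a terminal atom bonded to C7 alone. C7 has three neighbours, all of them heteroatoms, and bears no hydrogen. C9 also has three neighbours: O6 and two ring carbons, each of which carries a hydrogen. Of the four labelled atoms, C9 alone is a ring atom. The ring carbon para to C9 bears a second benzene ring, and on that second ring a fluorine atom stands meta to the bond between the rings. Neither side carries a formal charge. On the product side, the new bond is C9-S2, and C9-O6 is gone. S2 is now the bridge, bonded to C7 and C9, and O6 is a terminal atom bonded to C7 alone. O6-C7 rises to a double bond, and C7-S2 drops to a single bond. C7 in the product is a carbonyl carbon with two sulfur neighbours, S2 and the sulfur of the methylthio group. Reaction energies are differences between the reactant and the product, each at its lowest located minimum; both levels are run on one set of geometries, from B3LYP-D3(BJ)/def2-SVP; the energies are electronic, in the gas phase. The reaction energy of this step is -13.5 kcal/mol at B3LYP-D3(BJ)/def2-SVP, -14.9 kcal/mol at ωB97M-V/def2-TZVP; that is a shift of -1.4 kcal/mol. For this class (253 counted steps), the median shift is -1.4 kcal/mol, with eight of ten between -1.9 kcal/mol and -1.0 kcal/mol; this step, one of those counted, lies inside that span. Given a further step of the class, the estimate of the reaction energy at ωB97M-V/def2-TZVP is the value at B3LYP-D3(BJ)/def2-SVP less 1.4 kcal/mol; 0.5 kcal/mol is the margin, that span's farthest reach from its median; such a margin covers the move from one level to the other and says nothing of the error left at the second. On this step -13.5 kcal/mol less 1.4 kcal/mol gives -14.9 kcal/mol, which is the value computed at ωB97M-V/def2-TZVP to the tenth; taken over unchanged, the value at B3LYP-D3(BJ)/def2-SVP would lie 1.4 kcal/mol from the one at ωB97M-V/def2-TZVP.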